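Sulfur stands in the middle of the starting material, with an allyl arm on one side and a substituted vinyl arm on the other: `COC(OC)[C:5]([S:8][CH2:4][CH:7]=[CH2:2])=[CH2:3]>>COC(OC)[C:5](=[S:8])[CH2:3][CH2:2][CH:7]=[CH2:4]`. On the vinyl side, S8 is bonded to C5, and C5 carries a double bond to the terminal methylene C3. C5 also bears the dimethyl acetal carbon, the one with two methoxy groups and one hydrogen. That acetal carbon carries no label, and none of its bonds change on the drawing. On the allyl side, S8 is bonded to the methylene C4, C4 to the methine C7, and C7 carries a double bond to the terminal methylene C2.

Read along the chain and you get C3, C5, S8, C4, C7, C2: six atoms, with a terminal methylene at each end. Those two ends are the atoms that join up in the product. There, C3 and C2 are two methylene groups in a row between C5 and C7, and C4 has become the end of a terminal alkene. C5 has become a thioketone carbon, with the acetal carbon still on it. Sulfur has two single bonds in the starting material and one double bond in the product, and its partner in the product is C5 alone. One bond forms, one breaks and the double bonds shift along the chain, all in the same step. This is the sulfur version of the Claisen rearrangement, a thio-Claisen. Neither drawn molecule has a ring, but at the saddle point the reacting atoms form a ring of six atoms, and its shape in the calculation is a chair.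

Each number in a solvent rests on single points at the gas-phase geometries, in electronic energy at B3LYP-D3(BJ)/def2-SVP, and is set against the gas phase; the barrier is counted from the minimum at the reactant end of the path; up to 0.5 kcal/mol counts as about the same. The calculation finds a barrier of 19.7 kcal/mol in the gas phase for this thio-Claisen step. The ring at that saddle point holds C3, C5, S8, C4, C7 and C2. With the conductor-like model, acetonitrile lowers the barrier by 1.3 kcal/mol; toluene lowers it by 0.7 kcal/mol. With SMD, acetonitrile lowers the barrier by 1.8 kcal/mol; toluene lowers it by 1.3 kcal/mol. The acetal carbon on C5 stands outside that ring. The two continuum models part most for toluene: SMD gives a barrier 0.6 kcal/mol lower than the conductor-like model. The charges are IAO charges. The labelled atoms are the sulfur S8 and the carbons C2, C3, C4, C5 and C7: C3-C2 forms, S8-C4 breaks, C5-S8 rises to a double bond, C4-C7 rises to a double bond, C3-C5 drops to a single bond and C7-C2 drops to a single bond. Signs aside, the labelled atoms bear 0.26 e less charge at the transition state than at the reactant end of the path. In every 100 steps computed alike whose labelled atoms bear over 0.10 e less charge, signs aside, at the transition state, acetonitrile in the conductor-like model lowers the barrier in 31, raises it in 33 and leaves it about the same in 36: this step belongs to the 31 with the lower barrier; in SMD acetonitrile lowers this step's barrier.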